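`[CH:8]#[N+:3][O-:7].O=C(C1CC1)[CH:9]=[CH2:2]`

Both reactions start from the same ketone, `[CH2:2]=[CH:9]C(=O)C1CC1`, and C2 and C9 are the two carbons of its double bond. Both bring up a partner with the chain C8, N3, O7. In each reaction the new bonds C8-C2 and O7-C9 form, C2-C9 drops to a single bond, and C8-N3 drops to a double bond. A five-membered ring closes through C2, C8, N3, O7 and C9.

One thing differs. The partner is `[CH:8]#[N+:3][O-:7]` in the hydrogen member and `[O-:7][N+:3]#[C:8]Cl` in the chloro member: C8 carries a hydrogen atom in one and a chlorine atom in the other. The varied group therefore stands directly on a reacting atom, on a carbon that gains a bond.

What has to be known? Does a group on C8 alter the barrier at all? Does it alter what the transition state looks like? Does it alter where the step ends? The drawings settle none of these.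

Start with the barrier, and fix the terms of every energy: the level is ωB97M-V/def2-TZVP//B3LYP-D3(BJ)/def2-SVP in the gas phase and the energies are given in electronic energy, unless something else is named; a barrier is counted from the separated molecules. In the calculation, going from the hydrogen member to the chloro member lowers the barrier in electronic energy above the separated molecules at ωB97M-V/def2-TZVP//B3LYP-D3(BJ)/def2-SVP in the gas phase by 5.0 kcal/mol, from 10.2 kcal/mol to 5.2 kcal/mol.

A difference in barrier height says nothing yet about the structures that carry it. Those have to be examined one at a time, and the terms for that need fixing as well: by bond order is meant the Wiberg bond order in the IAO basis, by charge the IAO charge, at B3LYP-D3(BJ)/def2-SVP. Where on the path does each saddle point stand? In the optimised structures, the transition state is early in both members.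

The place to look next is C8 itself, the atom that carries the varied group. What charge does it bear at each saddle point? The calculation finds that the charge on C8 at the transition state of the hydrogen member, -0.13 e, is more negative than that at the transition state of the chloro member, -0.05 e.

Then the bonds. How far has each of the two new ones, C8-C2 and O7-C9, come in each member, and how evenly? And what of the charges on the other reacting atoms? Here the computed structures give a plain comparison: the two members are about the same in the mean share of their change in bond order that the two forming bonds have made, the charge on O7, the charge on C2, the charge on C9 and the synchronicity, all at the transition state.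

Where does the step end? The products are `O=C(C1CC1)[C@H:9]1[CH2:2][CH:8]=[N:3][O:7]1` and `O=C(C1CC1)[C@@H:9]1[CH2:2][C:8](Cl)=[N:3][O:7]1`, the same ring with hydrogen or chlorine on C8. Across the whole step, the reaction energy in electronic energy between the separate, relaxed molecules of the two sides at ωB97M-V/def2-TZVP//B3LYP-D3(BJ)/def2-SVP in the gas phase for the hydrogen member, -49.3 kcal/mol, is higher than that for the chloro member, -60.9 kcal/mol.

One check remains. Does the difference between the members depend on the method? For a second reading of the barriers, the barrier in electronic energy above the separated molecules at B3LYP-D3(BJ)/def2-SVP in the gas phase for the hydrogen member, 5.4 kcal/mol, is higher than that for the chloro member, 0.3 kcal/mol.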